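The forecaster thought of the polarization of each molecule on seeing the two structures, and it reasoned that this polarization would decide how their ends meet. The reaction as drawn is `CC(=O)[N-:6][N+:8](C)=[CH2:1].Brc1ccc([C:4]#[CH:7])cc1>>CC(=O)[N:6]1[N:8](C)[CH2:1][CH:7]=[C:4]1c1ccc(Br)cc1`. As drawn, from left to right, this step is a 1,3-dipolar cycloaddition of an azomethine imine to an alkyne. Partner A is `[CH2:1]=[N+:8](C)[N-:6]C(C)=O`, which bears C1, N6 and N8, and partner B is `[CH:7]#[C:4]c1ccc(Br)cc1`, which bears C4 and C7. In partner A the methylene carbon C1 is double-bonded to the positively charged N8, which also bears a methyl group. N8 is joined to the negatively charged N6, which bears the acetyl group. In partner B the triple bond joins the terminal carbon C7 to C4, which bears the bromophenyl ring. Two bonds form, C1-C7 and N6-C4. C1-N8 drops to a single bond, and C7-C4 drops to a double bond. The drawn product holds a five-membered ring.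

The forecaster judged C1 to be the electrophilic end of partner A because of its bond to the positively charged N8. It reasoned that N6 would remain the nucleophilic end even with its charge spread into the acetyl carbonyl. The forecaster expected C7 to be the more nucleophilic alkyne carbon, and it expected C4 to stabilize developing positive character by conjugation with the bromophenyl ring. C1-C7 should therefore lead and should be the shorter of the two contacts at the transition state. N6-C4 should stay noticeably longer because the acetyl group should damp the donor strength of N6. The forecaster pictured partial bonding at both termini, with neither bond close to its final length, and it concluded that the transition state would be central. On the barrier, the forecaster argued that the acetyl group would lower the reactivity of partner A relative to a bare azomethine imine. It reasoned that alkynes would in general be somewhat less reactive than activated alkenes, and that this one would be only weakly activated. It assumed as well that counting from the complex of the two partners would add to the effective barrier.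

The geometry of the saddle point comes first. The optimised structure has a C1-C7 distance of 2.14 Å at the transition state. The forecast of 2.20 Å for C1-C7 was 0.06 Å too long, which counts as a hit. At the other terminus the same structure has an N6-C4 distance of 2.58 Å. The forecast of 2.60 Å for N6-C4 was 0.02 Å too long, which counts as a hit. Next come a C1-C7 distance of 1.51 Å at the product end of the path and an N6-C4 distance of 1.42 Å.

Bonding at the saddle point is the next question. Charges are IAO charges and bond orders are Wiberg bond orders in the IAO basis, at B3LYP-D3(BJ)/def2-SVP. The bond order of C1-C7 at the transition state, 0.34, is larger than that of N6-C4, 0.15. The bonds already present in the partners stand at a C1-N8 bond order of 1.41 at the transition state and a C7-C4 bond order of 2.50. Between the partners, partner A has given up 0.03 e of charge at the transition state, and partner B has taken up 0.03 e of charge at the transition state. On the frontier orbitals, the gap from the HOMO of partner A to the LUMO of partner B at B3LYP-D3(BJ)/def2-SVP, 4.6 eV, and the gap from the HOMO of partner B to the LUMO of partner A at B3LYP-D3(BJ)/def2-SVP, 4.8 eV, are about the same. In terms of progress, C1-C7 has made 34% of its change in bond order at the transition state, and N6-C4 has made 14% of its change in bond order. On average the two forming bonds stand at 24% of their change in bond order. The blind forecast that the transition state would be central does not hold: the saddle point is early. Along the path the bonds change in one stage.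

Energies enter last. What follows is electronic energy at ωB97M-V/def2-TZVP on geometries from B3LYP-D3(BJ)/def2-SVP in the gas phase, with each barrier counted from the complex of the two partners, wherever nothing else is named. For the cost of bringing the partners into their saddle-point shapes, the 11.9 kcal/mol of electronic energy to distort partner A, the 7.5 kcal/mol of electronic energy to distort partner B and the electronic interaction energy of -13.9 kcal/mol between them add up to the barrier of 5.5 kcal/mol in electronic energy above the separated molecules at B3LYP-D3(BJ)/def2-SVP in the gas phase. In the continuum treatment, the barrier, counted from the separated molecules, rises by 1.3 kcal/mol on the way from the gas phase into the SMD (solvation model based on density) continuum model of acetonitrile, at B3LYP-D3(BJ)/def2-SVP, in electronic energy. The whole step comes with a -54.8 kcal/mol reaction energy in electronic energy between the minima at the two ends of the path at ωB97M-V/def2-TZVP//B3LYP-D3(BJ)/def2-SVP in the gas phase. As a cross-check, the climb comes out as a 15.9 kcal/mol barrier in electronic energy above the complex of the two partners at M06-2X/def2-TZVP//B3LYP-D3(BJ)/def2-SVP in the gas phase. The calculation puts the climb to the saddle point at a 15.7 kcal/mol barrier in electronic energy above the complex of the two partners at ωB97M-V/def2-TZVP//B3LYP-D3(BJ)/def2-SVP in the gas phase. The blind forecast of 17.0 kcal/mol for the barrier in electronic energy above the complex of the two partners at ωB97M-V/def2-TZVP//B3LYP-D3(BJ)/def2-SVP in the gas phase was 1.3 kcal/mol too high, which counts as a hit.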